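Which groups sit on the reacting atoms of `Cl/[CH:9]=[CH:1]/[CH:4]=[CH:11]\[CH:2]=[CH:3]/[CH2:10]c1ccccc1>>Cl[CH2:9]\[CH:1]=[CH:4]/[CH:11]=[CH:2]\[CH:3]=[CH:10]\c1ccccc1`? At one end of an open chain of seven carbons, C9 bears a chlorine atom and one hydrogen. At the other end, C10 is a methylene carbon that bears a phenyl ring, and one of its two hydrogens is H10.

As drawn, from left to right, this step is a [1,7]-sigmatropic hydrogen shift.

What is the reactant? It is a chlorinated triene, and its chain runs C9, C1, C4, C11, C2, C3, C10. Three double bonds stand in this chain: C9-C1, C4-C11 and C2-C3. The single bonds C1-C4 and C11-C2 join them, and the single bond C3-C10 links C3 to the methylene carbon. As drawn, C9-C1 is trans, while C4-C11 and C2-C3 are cis.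

Which bonds to hydrogen change? H10-C10 breaks, and H10-C9 is the new bond. H10 passes from one end of the chain to the other.

Which bonds of the chain change? All six of them do. C10-C3 rises to a double bond, C2-C11 rises to a double bond, and C4-C1 rises to a double bond. C3-C2 drops to a single bond, C11-C4 drops to a single bond, and C1-C9 drops to a single bond.

What is new in the product, `Cl[CH2:9]\[CH:1]=[CH:4]/[CH:11]=[CH:2]\[CH:3]=[CH:10]\c1ccccc1`? C9 now bears the chlorine atom and two hydrogens, the former H10 among them. C10 now bears the phenyl ring and one hydrogen, and it is doubly bonded to C3. As drawn, C1-C4 and C2-C11 are cis, and C3-C10 is trans.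

Counted from the reactant at its lowest located minimum: electronic energies, gas phase, geometries from B3LYP-D3(BJ)/def2-SVP throughout.

The barrier of this step: 19.8 kcal/mol at B3LYP-D3(BJ)/def2-SVP; 26.7 kcal/mol at ωB97M-V/def2-TZVP; the move, +6.9 kcal/mol.

The class's own record, 151 steps computed alike: a median move of +6.5 kcal/mol, eight of ten from +5.7 kcal/mol to +7.3 kcal/mol: this step lies inside that span.

The barrier at B3LYP-D3(BJ)/def2-SVP with the class's median added came within 0.8 kcal/mol of the barrier at ωB97M-V/def2-TZVP in eight of ten or more of these steps: allow for as much on a next step of the class.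

Held against this step: the sum, 26.3 kcal/mol, lies 0.4 kcal/mol from the barrier at ωB97M-V/def2-TZVP, 26.7 kcal/mol: inside the allowance.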